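In `C[C:7](C)=[S+:8][O-:4].C[C:3]#[C:2]c1ccc(Cl)cc1>>C[C:7]1(C)[S:8][O:4][C:3](C)=[C:2]1c1ccc(Cl)cc1`, two methyl groups sit on C7, which is doubly bonded to S8, and S8 carries O4. At the other partner, C3 bears a methyl group and C2 bears a chlorophenyl ring. As drawn, from left to right, this step is a 1,3-dipolar cycloaddition of a sulfine (a thiocarbonyl oxide) to an alkyne. Two bonds form, C7-C2 and O4-C3, and they close a ring of five atoms: C7, S8, O4, C3 and C2. C7-S8 drops to a single bond and C2-C3 drops to a double bond.

The forecaster expected the two methyl groups on C7 to meet the aryl ring on C2 as that bond forms, and that contact should raise the barrier. The forecaster reasoned that the chlorophenyl ring would help by stabilising negative character at C2. Bending the linear alkyne should cost energy along the path as well. The exchange of two pi bonds for two sigma bonds should release energy, and the forecaster thought that the weak sulfur-oxygen single bond of the ring would temper that release.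

To put numbers on this step, the level is ωB97M-V/def2-TZVP//B3LYP-D3(BJ)/def2-SVP in the gas phase and the energies are given in electronic energy, unless something else is named; a barrier is counted from the separated molecules. How high is the saddle point? The calculation gives a barrier in electronic energy above the separated molecules at ωB97M-V/def2-TZVP//B3LYP-D3(BJ)/def2-SVP in the gas phase that comes to 23.0 kcal/mol. The blind forecast of 23.0 kcal/mol for the barrier in electronic energy above the separated molecules at ωB97M-V/def2-TZVP//B3LYP-D3(BJ)/def2-SVP in the gas phase is exactly the calculated value and counts as a hit.

Bare electronic energy opens a sequence that runs on through zero-point energy and enthalpy to free energy. The first correction brings a barrier in electronic energy with zero-point energy above the separated molecules at ωB97M-V/def2-TZVP//B3LYP-D3(BJ)/def2-SVP in the gas phase that comes to 24.0 kcal/mol. Next in line stands a barrier in enthalpy above the separated molecules at ωB97M-V/def2-TZVP//B3LYP-D3(BJ)/def2-SVP in the gas phase that comes to 23.3 kcal/mol. Then comes a barrier in free energy (harmonic, 1 atm) above the separated molecules at ωB97M-V/def2-TZVP//B3LYP-D3(BJ)/def2-SVP in the gas phase that comes to 38.7 kcal/mol. The treatment of low modes after Grimme places the entropy of each vibration between that of a harmonic oscillator and that of a free rotor, closer to the rotor the softer the vibration, while zero-point energy and enthalpy stay harmonic. With that treatment the calculation has a barrier in free energy (low modes after Grimme, 1 atm) above the separated molecules at ωB97M-V/def2-TZVP//B3LYP-D3(BJ)/def2-SVP in the gas phase that comes to 38.7 kcal/mol. A change of standard state then leads to a barrier in free energy (harmonic, 1 M) above the separated molecules at ωB97M-V/def2-TZVP//B3LYP-D3(BJ)/def2-SVP in the gas phase that comes to 36.8 kcal/mol. The low-mode treatment at that standard state has a barrier in free energy (low modes after Grimme, 1 M) above the separated molecules at ωB97M-V/def2-TZVP//B3LYP-D3(BJ)/def2-SVP in the gas phase that comes to 36.8 kcal/mol.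

A second question concerns the zero of the count. From the other starting point the calculation has a barrier in electronic energy above the complex of the two partners at ωB97M-V/def2-TZVP//B3LYP-D3(BJ)/def2-SVP in the gas phase that comes to 31.3 kcal/mol. The same zero carries a barrier in free energy (harmonic, 1 M) above the complex of the two partners at ωB97M-V/def2-TZVP//B3LYP-D3(BJ)/def2-SVP in the gas phase that comes to 34.1 kcal/mol.

The step closes with a reaction energy in electronic energy between the minima at the two ends of the path at ωB97M-V/def2-TZVP//B3LYP-D3(BJ)/def2-SVP in the gas phase that comes to -38.5 kcal/mol. A further figure is a reaction energy in electronic energy between the minima at the two ends of the path at B3LYP-D3(BJ)/def2-SVP in the gas phase that comes to -44.5 kcal/mol. Last comes a reaction energy in electronic energy between the separate, relaxed molecules of the two sides at ωB97M-V/def2-TZVP//B3LYP-D3(BJ)/def2-SVP in the gas phase that comes to -46.8 kcal/mol. The blind forecast of -29.0 kcal/mol for the reaction energy in electronic energy between the separate, relaxed molecules of the two sides at ωB97M-V/def2-TZVP//B3LYP-D3(BJ)/def2-SVP in the gas phase lies 17.8 kcal/mol over the calculated value.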